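A: Here is the reactant, `O=[C:6]1[CH2:5][C@@:3](c2c(F)c(F)c(F)c(F)c2F)(C(F)(F)F)[O:2]1`. C3 carries a trifluoromethyl group and a pentafluorophenyl group, and it is bonded to the ring oxygen O2 and to the methylene carbon C5. C6 is the carbonyl carbon, bonded to C5 and O2. The lactone ring has four atoms.

B: What does the step do to that ring?

A: It runs `O=[C:6]1[CH2:5][C@@:3](c2c(F)c(F)c(F)c(F)c2F)(C(F)(F)F)[O:2]1>>O=[C:6]=[O:2].Fc1c(F)c(F)c([C:3](C(F)(F)F)=[CH2:5])c(F)c1F`. The step drawn here, read from left to right, is a loss of carbon dioxide from a beta-lactone ([2+2] cycloreversion to an alkene).

B: Which bonds are involved?

A: C3-O2 breaks and C5-C6 breaks. C5-C3 rises to a double bond in the alkene, and O2-C6 rises to a double bond in the carbon dioxide.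

B: What would one expect from the structures alone?

A: The forecaster expected one stage through a single transition state with no intermediate. The forecaster reasoned that C3-O2 should change before C5-C6 because C3-O2 would be the weaker and more polar bond. The forecaster argued that C5-C6 breaking ahead of it would place negative charge on a bare methylene carbon.

B: And the barrier, and the place of the saddle point?

A: The forecaster reasoned that the trifluoromethyl and pentafluorophenyl groups on C3 should resist positive charge there and raise the barrier. The forecaster concluded that the transition state would be late since C3-O2 would stretch before C5-C6 breaks.

B: Then let us walk the path. On what terms do we read it?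

A: Here energies are given in electronic energy at B3LYP-D3(BJ)/def2-SVP in the gas phase, unless something else is named, and a barrier is counted from the minimum at the reactant end of the path. Bond orders are Wiberg bond orders in the IAO basis.

B: Take C3-O2 and C5-C6 at the opening point.

A: For those two bonds, at 3% of the stretch of the path in which the bonds change the electronic energy at B3LYP-D3(BJ)/def2-SVP in the gas phase is 10.0 kcal/mol above the minimum at the reactant end of the path, with C5-C6 at 1.52 Å (bond order 0.94), C3-O2 at 1.67 Å (0.80).

B: Where does the transition state lie?

A: The transition state lies at 58% of the stretch of the path in which the bonds change. The blind forecast that the transition state would be late does not hold: judged by how far the bond changes have come, the transition state is central.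

B: How high is it?

A: The calculation gives a 36.7 kcal/mol barrier in electronic energy above the minimum at the reactant end of the path at B3LYP-D3(BJ)/def2-SVP in the gas phase. Beside it stands a 45.2 kcal/mol barrier in electronic energy above the minimum at the reactant end of the path at ωB97M-V/def2-TZVP//B3LYP-D3(BJ)/def2-SVP in the gas phase. The blind forecast of 41.0 kcal/mol for the barrier in electronic energy above the minimum at the reactant end of the path at B3LYP-D3(BJ)/def2-SVP in the gas phase was 4.3 kcal/mol too high.

B: Do C3-O2 and C5-C6 change together or one after the other?

A: The blind forecast that C3-O2 would change before C5-C6 along the path holds: along the path C3-O2 changes before C5-C6. In the computed path, C3-O2 is half changed at 41% of the stretch of the path in which the bonds change, and C5-C6 is half changed at 64% of that stretch. On the shape of the profile, the blind forecast that the path would run in one stage holds: the path runs in one stage.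

B: What do C5-C6 and C3-O2 look like on the far side of the transition state?

A: At 73% of the stretch of the path in which the bonds change the electronic energy at B3LYP-D3(BJ)/def2-SVP in the gas phase is 30.0 kcal/mol above the minimum at the reactant end of the path, with C5-C6 at 1.90 Å (bond order 0.32), C3-O2 at 2.26 Å (0.05). The point at 73% of that stretch is not the path's end: its energy stands 51.6 kcal/mol above the minimum at the product end of the path. The step has a reaction energy in electronic energy between the minima at the two ends of the path at B3LYP-D3(BJ)/def2-SVP in the gas phase that comes to -21.6 kcal/mol.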